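`C[C:3]1=[C:8](O)C[C:5](=O)[C:9]1=O`

Both starting materials are five-membered ring diketones with a methyl group on C3 and a double bond from C3 to C8. The two carbonyl carbons, C9 and C5, sit side by side, and a methylene joins C5 back to C8. The one change is the group on C8: a hydroxy group in `C[C:3]1=[C:8](O)C[C:5](=O)[C:9]1=O`, a hydrogen in `C[C:3]1=[CH:8]C[C:5](=O)[C:9]1=O`. C8 is a reacting atom in its own right. As drawn in `C[C:3]1=[C:8](O)C[C:5](=O)[C:9]1=O>>C[C:3](=[C:9]=O)[C@:8]1(O)C[C:5]1=O`, C5-C8 forms and C9-C5 breaks, which leaves C9 as the middle carbon of a ketene and puts C8, C5 and the methylene into a three-membered ring ketone. The reacting atoms C3, C8, C5 and C9 form a ring of four atoms at the transition state.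

The forecaster reasoned that the oxygen lone pair of the hydroxy group would be conjugated with the double bond and the diketone beyond it. It reasoned that this would stabilise the flat starting material. The forecaster thought that this stabilisation would be given up as C8 goes from trigonal to tetrahedral. It expected nothing at the transition state to make up for that. The hydrogen member should then have the lower barrier, by a gap that the forecaster also guessed.

On conventions, what follows is electronic energy at ωB97M-V/def2-TZVP on geometries from B3LYP-D3(BJ)/def2-SVP in the gas phase wherever nothing else is named, with each barrier counted from the minimum at the reactant end of the path. As to which member lies below the other, the blind forecast that the hydrogen member would have the lower barrier does not hold: the barrier in electronic energy above the minimum at the reactant end of the path at ωB97M-V/def2-TZVP//B3LYP-D3(BJ)/def2-SVP in the gas phase for the hydroxy member, 83.6 kcal/mol, is lower than that for the hydrogen member, 84.7 kcal/mol. For the size of the gap, the blind forecast of 4.0 kcal/mol for the gap by which the hydrogen member would lie below the other, both barriers taken in electronic energy above the minimum at the reactant end of the path at ωB97M-V/def2-TZVP//B3LYP-D3(BJ)/def2-SVP in the gas phase, came out 5.1 kcal/mol too large. Stated from one member to the other, the barrier in electronic energy above the minimum at the reactant end of the path at ωB97M-V/def2-TZVP//B3LYP-D3(BJ)/def2-SVP in the gas phase of the hydroxy member lies 1.1 kcal/mol below that of the hydrogen member.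

Now to the two transition states, bond by bond. The group stands on C8. The bond to ask about next is C5-C8, the new one at that carbon. A word on definitions: the bond orders are of Wiberg's kind, in the IAO basis, at B3LYP-D3(BJ)/def2-SVP. In the calculation, the two members are about the same in the C5-C8 distance and the share of its change in bond order that C5-C8 has made, all at the transition state.

That leaves C9-C5, the bond between the two carbonyl carbons, one atom removed from the hydroxy group. Within the hydroxy member, C9-C5 at the transition state of the hydroxy member, 2.16 Å, is longer than C5-C8, 1.84 Å. Within the hydrogen member, C9-C5 at the transition state of the hydrogen member, 2.06 Å, is longer than C5-C8, 1.83 Å. Side by side, C9-C5 at the transition state of the hydroxy member, 2.16 Å, is longer than that bond at the transition state of the hydrogen member, 2.06 Å. In bond order terms, the share of its change in bond order that C9-C5 has made at the transition state of the hydrogen member, 64%, is smaller than that at the transition state of the hydroxy member, 70%.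

Where does the step end? According to the optimised end points, the reaction energy in electronic energy between the minima at the two ends of the path at ωB97M-V/def2-TZVP//B3LYP-D3(BJ)/def2-SVP in the gas phase for the hydrogen member, 43.9 kcal/mol, is lower than that for the hydroxy member, 54.3 kcal/mol.

And the C9-C5 distance at the transition state beside the barrier?

In this pair the lower barrier in electronic energy above the minimum at the reactant end of the path at ωB97M-V/def2-TZVP//B3LYP-D3(BJ)/def2-SVP in the gas phase goes with the longer C9-C5 distance at the transition state.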